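Reading this as I would any scheme on the whiteboard, I start with what hangs on the reacting atoms. In `C[C:2](C)=[O+:3][O-:7]`, C2 carries two methyl groups and a double bond to O3, and O3 in turn carries O7; O3 has the formal plus charge and O7 the formal minus. In `c1cc(C[NH2:6])co1`, N6 is the nitrogen of a primary amine, with H6 as one of its two hydrogens and a methylene group as its carbon neighbour. That methylene group hangs on a five-membered ring with one oxygen in it, and the ring looks the same on both sides of the arrow.

The whole change as drawn is `C[C:2](C)=[O+:3][O-:7].c1cc(C[NH2:6])co1>>C[C:2](C)([O:3][OH:7])[NH:6]Cc1ccoc1`. As drawn, from left to right, this step is an addition of an N-H bond across a carbonyl oxide. In the drawn product `C[C:2](C)([NH:6]Cc1ccoc1)[O:3][OH:7]`, C2 has four single bonds, to two methyl groups, to N6 and to O3, and the chain of two oxygens ends in H6. Reading the two sides against each other, C2-N6 forms, O7-H6 forms and N6-H6 breaks, while C2-O3 drops to a single bond. H6 has to travel from N6 to O7.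

For all the energies below, the level is B3LYP-D3(BJ)/def2-SVP in the gas phase, the energies are given in electronic energy and a barrier is counted from the complex of the two partners, unless something else is named. For the bonds, bond orders are Wiberg bond orders in the IAO basis.

Where on the path does the transition state lie? The transition state lies at 25% of the stretch of the path in which the bonds change. And how high is it? The climb comes out as a 4.9 kcal/mol barrier in electronic energy above the complex of the two partners at B3LYP-D3(BJ)/def2-SVP in the gas phase. Right beside it stands a 3.9 kcal/mol barrier in electronic energy above the complex of the two partners at ωB97M-V/def2-TZVP//B3LYP-D3(BJ)/def2-SVP in the gas phase.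

Is that transition state early or late? Early or late is judged here by the bond orders: on average the three forming and breaking bonds have come 14% of their way at the transition state (early under 40%, late over 60%), which makes it early; the place on the way, in per cent of the stretch, is a second measure. Which of the bonds has moved on the most at that point? C2-N6 is further along than O7-H6 at the transition state, and C2-N6 is further along than N6-H6 at the transition state. And how do the two bonds at H6 stand against each other there? N6-H6 and O7-H6 are about equally far along at the transition state.

Do the bonds change together or one after the other? Along the path C2-N6 changes before N6-H6, and along the path O7-H6 lags behind C2-N6. What about the two bonds at H6 along the path? Along the path O7-H6 and N6-H6 change together. Along the path the bonds change in one stage.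

Now look at C2-N6 and at both bonds to H6: once 51% of the stretch of the path in which the bonds change lies behind, the electronic energy at B3LYP-D3(BJ)/def2-SVP in the gas phase has come to 3.0 kcal/mol above the complex of the two partners; C2-N6 measures 1.86 Å (bond order 0.57), O7-H6 measures 1.68 Å (0.18), N6-H6 measures 1.08 Å (0.73). Then watch H6 on its way from N6 to O7: once 96% of that stretch lies behind, the energy has come to -23.1 kcal/mol; C2-N6 measures 1.51 Å (bond order 0.96), O7-H6 measures 1.00 Å (0.73), N6-H6 measures 1.70 Å (0.14).

At 96% of that stretch the path is not yet at its end: the energy there lies 5.1 kcal/mol above the minimum at the product end of the path. The calculation gives a reaction energy that comes to -28.2 kcal/mol in electronic energy between the minima at the two ends of the path at B3LYP-D3(BJ)/def2-SVP in the gas phase.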